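`C[C:9]1([CH3:2])C[C@@H:6]1[CH3:7]`

The three-membered ring carries two methyl groups on C9, one of them C2, and one methyl group, C7, on C6, beside a hydrogen; its third corner is a methylene. As drawn, the step is `C[C:9]1([CH3:2])C[C@@H:6]1[CH3:7]>>C[C:9](C[CH2:6][CH3:7])=[CH2:2]`. C6-H7 and C7-H2 form, C7-H7, C2-H2 and C6-C9 break, and C9-C2 rises to a double bond. So H7 passes from C7 to C6, and H2 passes from C2 to C7.

From these structures one would expect C6-C9 to be the softest coordinate. The forecaster reasoned that the methyl groups on C9 and C6 would help that ring bond stretch. It reasoned that the carbon centres would take on radical-like character, and that C6 would pull H7 off C7 only once the ring bond was essentially broken. H2 would then pass from C2 to C7 as the double bond closed. C6-C9 should therefore change earlier than C7-H7. The profile should run in two stages, a ring opening and then a hydrogen shuffle, with the transition state between them. The forecaster expected that transition state to be central. The forecaster argued that the two hydrogen transfers would carry the cost, so the barrier should stand above that of a simple ring opening.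

Now to the calculation. What follows is electronic energy at B3LYP-D3(BJ)/def2-SVP in the gas phase wherever nothing else is named, with each barrier counted from the minimum at the reactant end of the path. By bond order is meant the Wiberg bond order in the IAO basis, by charge the IAO charge.

Where does the transition state lie? The transition state lies at 43% of the stretch of the path in which the bonds change. The atoms to watch there are H7 and C9: at 43% of the stretch of the path in which the bonds change the electronic energy at B3LYP-D3(BJ)/def2-SVP in the gas phase is 89.3 kcal/mol above the minimum at the reactant end of the path, with C7-H2 at 1.97 Å (bond order 0.13), C6-H7 at 1.25 Å (0.53), C2-H2 at 1.16 Å (0.82), C6-C9 at 2.12 Å (0.36), C7-H7 at 1.41 Å (0.38). The blind forecast that the transition state would be central holds: judged by how far the bond changes have come at the transition state, 42% on average (under 40% early, over 60% late), the transition state is central; the per cent of the stretch says where it lies on the way, which is another measure.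

How high is the climb? The calculation gives a 96.7 kcal/mol barrier in electronic energy above the minimum at the reactant end of the path at ωB97M-V/def2-TZVP//B3LYP-D3(BJ)/def2-SVP in the gas phase. The path itself has an 89.3 kcal/mol barrier in electronic energy above the minimum at the reactant end of the path at B3LYP-D3(BJ)/def2-SVP in the gas phase. The blind forecast of 78.0 kcal/mol for the barrier in electronic energy above the minimum at the reactant end of the path at B3LYP-D3(BJ)/def2-SVP in the gas phase came out 11.3 kcal/mol too low.

Do the bonds change together or one after the other? Along the path C6-C9 changes before C2-H2, and along the path C7-H7 changes before C2-H2. For the transfer of H2, along the path C2-H2 and C7-H2 change together. The pair C6-C9 and C7-H7 comes next: the blind forecast that C6-C9 would change before C7-H7 along the path stays open: the calculation does not settle it. The forecast that the path would run in two stages does not hold: the path runs in one stage.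

Then H2 is the atom to watch: at 97% of the stretch of the path in which the bonds change the electronic energy at B3LYP-D3(BJ)/def2-SVP in the gas phase is 27.4 kcal/mol above the minimum at the reactant end of the path, with C7-H2 at 1.21 Å (bond order 0.82), C6-H7 at 1.10 Å (0.93), C2-H2 at 1.70 Å (0.13), C6-C9 at 2.31 Å (0.03), C7-H7 at 2.09 Å (0.00). The point at 97% of that stretch is not the path's end: its energy stands 32.7 kcal/mol above the minimum at the product end of the path. The step has a reaction energy in electronic energy between the minima at the two ends of the path at B3LYP-D3(BJ)/def2-SVP in the gas phase that comes to -5.3 kcal/mol.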